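Bonds to track in `[CH2:4]=[CH2:5].C1CC1[C:1](=[O:2])[O:9][OH:7]>>[CH2:4]1[CH2:5][O:7]1.C1CC1[C:1]([OH:2])=[O:9]`: C4-O7 and C5-O7 form, H7-O2 forms, and O7-H7 and O7-O9 break. As drawn, from left to right, this step is an epoxidation of an alkene by a peracid (the Prilezhaev reaction).

Reading the drawing: the peracid `[O:2]=[C:1]([O:9][OH:7])C1CC1` hands O7 to the two carbons of `[CH2:4]=[CH2:5]`, and H7 moves from O7 to O2 on the same molecule. C4-C5 drops to a single bond. C1-O2 drops to a single bond, and O9-C1 rises to a double bond. So the carbonyl oxygen of the peracid, O2, ends as the hydroxyl oxygen, and O9, once in the peroxide link, ends as the carbonyl oxygen. On the product side, `C1CO1` is a three-membered ring. The other product, `O=C(O)C1CC1`, is the carboxylic acid of the cyclopropane.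

How high is the saddle point of this step? And what does "high" mean here: how far does the number move when the kind of energy changes, when the level changes, when a solvent comes in?

Baseline first. Energies are given in electronic energy at ωB97M-V/def2-TZVP//B3LYP-D3(BJ)/def2-SVP in the gas phase and a barrier is counted from the separated molecules, unless something else is named. On that footing the calculation gives a barrier of 26.3 kcal/mol at ωB97M-V/def2-TZVP//B3LYP-D3(BJ)/def2-SVP in the gas phase, in electronic energy, above the separated molecules.

Now the kinds of energy, one by one, starting from that bare electronic number. With zero-point energy included, the step has a barrier of 26.6 kcal/mol at ωB97M-V/def2-TZVP//B3LYP-D3(BJ)/def2-SVP in the gas phase, in electronic energy with zero-point energy, above the separated molecules. Moving to enthalpy, the step has a barrier of 26.2 kcal/mol at ωB97M-V/def2-TZVP//B3LYP-D3(BJ)/def2-SVP in the gas phase, in enthalpy, above the separated molecules. Free energy comes next, and the harmonic treatment gives a barrier of 36.2 kcal/mol at ωB97M-V/def2-TZVP//B3LYP-D3(BJ)/def2-SVP in the gas phase, in free energy (harmonic, 1 atm), above the separated molecules.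

Note to self on low modes after Grimme: each vibration's entropy is placed between that of a harmonic oscillator and that of a free rotor, the softer the vibration the closer to the rotor, while zero-point energy and enthalpy stay harmonic. That treatment gives a barrier of 36.9 kcal/mol at ωB97M-V/def2-TZVP//B3LYP-D3(BJ)/def2-SVP in the gas phase, in free energy (low modes after Grimme, 1 atm), above the separated molecules.

The standard state is the last switch. The harmonic treatment then has a barrier of 34.3 kcal/mol at ωB97M-V/def2-TZVP//B3LYP-D3(BJ)/def2-SVP in the gas phase, in free energy (harmonic, 1 M), above the separated molecules. The low-mode treatment has a barrier of 35.0 kcal/mol at ωB97M-V/def2-TZVP//B3LYP-D3(BJ)/def2-SVP in the gas phase, in free energy (low modes after Grimme, 1 M), above the separated molecules.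

Next question: the level. Across levels, one set of structures, the saddle point and the minima on both sides as optimised at B3LYP-D3(BJ)/def2-SVP, gives a barrier in electronic energy above the separated molecules in the gas phase of 15.9 kcal/mol at B3LYP-D3(BJ)/def2-SVP, 13.7 kcal/mol at B3LYP-D3(BJ)/6-31G(d), 23.6 kcal/mol at ωB97X-D/6-311+G(d,p), 25.4 kcal/mol at ωB97X-D/def2-SVP and 26.3 kcal/mol at ωB97M-V/def2-TZVP. Now each other level against the one that made the geometries, one at a time. First, set against B3LYP-D3(BJ)/def2-SVP, B3LYP-D3(BJ)/6-31G(d)//B3LYP-D3(BJ)/def2-SVP lowers the barrier, counted from the separated molecules, by 2.2 kcal/mol; both barriers are in electronic energy in the gas phase. Second, set against B3LYP-D3(BJ)/def2-SVP, ωB97X-D/6-311+G(d,p)//B3LYP-D3(BJ)/def2-SVP raises the barrier, counted from the separated molecules, by 7.7 kcal/mol; both barriers are in electronic energy in the gas phase. Third, set against B3LYP-D3(BJ)/def2-SVP, ωB97X-D/def2-SVP//B3LYP-D3(BJ)/def2-SVP raises the barrier, counted from the separated molecules, by 9.5 kcal/mol; both barriers are in electronic energy in the gas phase.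

Solvent comes last. Acetonitrile first: going from the gas phase to a conductor-like polarizable continuum model of acetonitrile at B3LYP-D3(BJ)/def2-SVP, in electronic energy, lowers the barrier, counted from the separated molecules, by 2.7 kcal/mol. Same solvent, other model: going from the gas phase to the SMD (solvation model based on density) continuum model of acetonitrile at B3LYP-D3(BJ)/def2-SVP, in electronic energy, lowers the barrier, counted from the separated molecules, by 2.1 kcal/mol. Then toluene: going from the gas phase to a conductor-like polarizable continuum model of toluene at B3LYP-D3(BJ)/def2-SVP, in electronic energy, lowers the barrier, counted from the separated molecules, by 1.3 kcal/mol. Same again with the other model: going from the gas phase to the SMD (solvation model based on density) continuum model of toluene at B3LYP-D3(BJ)/def2-SVP, in electronic energy, moves the barrier, counted from the separated molecules, by 1.0 kcal/mol: the two values count as about the same.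

Where does the step lead? The step shows a -54.8 kcal/mol reaction energy at ωB97M-V/def2-TZVP//B3LYP-D3(BJ)/def2-SVP in the gas phase, in electronic energy, between the minima at the two ends of the path. It also shows a -56.3 kcal/mol reaction energy at B3LYP-D3(BJ)/def2-SVP in the gas phase, in electronic energy, between the minima at the two ends of the path.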